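In `CO/[CH:9]=[CH:2]/[CH:5]=[CH2:8].O=C1C=C(F)C(=O)[CH:3]=[CH:4]1>>CO[C@H:9]1[CH:2]=[CH:5][CH2:8][C@H:3]2C(=O)C(F)=CC(=O)[C@@H:4]12` two bonds have to be made, C8-C3 and C9-C4, and none is lost outright; C8-C5, C2-C9 and C3-C4 each drop to a single bond, and C5-C2 rises to a double bond. That drawing carries the methoxy group on C9 of the diene `[CH2:8]=[CH:5]/[CH:2]=[CH:9]/OC`. The second reaction has the methyl group there, in the diene `[CH2:8]=[CH:5]/[CH:2]=[CH:9]/C`, and the dienophile `O=C1C=CC(=O)C(F)=C1` is the same in both. C9 gains a bond in this step: the change sits directly on a reacting atom.

What has to be known? How high does the barrier stand in each member, and what happens at each forming bond when one group replaces the other? For the energies, read every energy as electronic energy at ωB97M-V/def2-TZVP on geometries from B3LYP-D3(BJ)/def2-SVP in the gas phase unless the sentence names something else, and every barrier as measured from the separated molecules. On this pair of dienes, the calculation says that going from the methyl member to the methoxy member lowers the barrier in electronic energy above the separated molecules at ωB97M-V/def2-TZVP//B3LYP-D3(BJ)/def2-SVP in the gas phase by 1.3 kcal/mol, from 11.4 kcal/mol to 10.1 kcal/mol.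

A barrier alone leaves the transition states unseen. The group stands on C9. The bond to ask about next is C9-C4. How long is it in each member? In the optimised structures, C9-C4 at the transition state of the methyl member, 2.35 Å, is shorter than that bond at the transition state of the methoxy member, 2.45 Å. Length is one measure and bond order another; here bond orders are Wiberg bond orders in the IAO basis, at B3LYP-D3(BJ)/def2-SVP. In the computed bond orders, the share of its change in bond order that C9-C4 has made at the transition state of the methoxy member, 23%, is smaller than that at the transition state of the methyl member, 31%.

Then the other new bond, at the opposite end of the diene: what does C8-C3 do? By distance, C8-C3 at the transition state of the methyl member, 2.09 Å, is longer than that bond at the transition state of the methoxy member, 2.05 Å. By bond order, the share of its change in bond order that C8-C3 has made at the transition state of the methyl member, 43%, and that at the transition state of the methoxy member, 45%, are about the same.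

How do the two bonds compare within one structure? Taking the methoxy diene alone, C9-C4 at the transition state of the methoxy member, 2.45 Å, is longer than C8-C3, 2.05 Å, and at the transition state of the methoxy member, C9-C4 is less advanced than C8-C3. Taking the methyl diene alone, C8-C3 at the transition state of the methyl member, 2.09 Å, is shorter than C9-C4, 2.35 Å. And where on the path do these saddle points stand? The transition state is early in both members.

Where does the step end? The products are `CO[C@H]1C=CC[C@H]2C(=O)C(F)=CC(=O)[C@@H]12` for the methoxy member and `C[C@@H]1C=CC[C@@H]2C(=O)C(F)=CC(=O)[C@H]12` for the methyl member. In the calculation, the reaction energy in electronic energy between the separate, relaxed molecules of the two sides at ωB97M-V/def2-TZVP//B3LYP-D3(BJ)/def2-SVP in the gas phase for the methyl member, -42.2 kcal/mol, is lower than that for the methoxy member, -41.0 kcal/mol.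

Does the barrier go along with the C9-C4 distance at the transition state here?

In this pair the lower barrier in electronic energy above the separated molecules at ωB97M-V/def2-TZVP//B3LYP-D3(BJ)/def2-SVP in the gas phase goes with the longer C9-C4 distance at the transition state.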